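In `CC(=O)[CH:7]=[N+:9]=[N-:5]` the carbon C7 bears an acetyl group and a hydrogen and is joined to N9, which carries the terminal nitrogen N5. In `CS/[CH:1]=[CH:6]/C` the alkene carbon C1 bears a methylthio group, and its neighbour C6 bears a methyl group on the opposite side of the double bond. The new bonds C7-C6 and N5-C1 close the ring of `CS[C@@H:1]1[N:5]=[N:9][C@H:7](C(C)=O)[C@H:6]1C`, a ring of five atoms as drawn, in which the acetyl, methyl and methylthio groups stand on three adjacent carbons.

The forecaster reasoned that the acetyl group would pull density out of the diazo unit and make its empty orbital easier to reach. It reasoned that the methylthio group would push density into the alkene, so that the leading interaction should run from the alkene into the diazo unit. This pairing was expected to trim the barrier of a generic diazo addition, while the methyl group on C6 was expected to slow the approach somewhat. For the reaction energy, the forecaster argued that the trade of two pi bonds for two sigma bonds should release much energy. It thought that the lost conjugation between the acetyl group and C7 would temper this release.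

A convention comes before any energy: unless something else is named, an energy here is an electronic energy at ωB97M-V/def2-TZVP on geometries from B3LYP-D3(BJ)/def2-SVP in the gas phase, and a barrier is counted from the separated molecules. For the saddle point, whose reacting atoms form a ring of five atoms, the calculation gives a barrier of 18.8 kcal/mol in electronic energy above the separated molecules at ωB97M-V/def2-TZVP//B3LYP-D3(BJ)/def2-SVP in the gas phase. The blind forecast of 16.0 kcal/mol for the barrier in electronic energy above the separated molecules at ωB97M-V/def2-TZVP//B3LYP-D3(BJ)/def2-SVP in the gas phase lies 2.8 kcal/mol under the calculated value. On the energy of the ring closure, the blind forecast of -32.0 kcal/mol for the reaction energy in electronic energy between the separate, relaxed molecules of the two sides at ωB97M-V/def2-TZVP//B3LYP-D3(BJ)/def2-SVP in the gas phase lies 0.1 kcal/mol over the calculated value and counts as a hit.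

The same saddle point carries other values in other kinds of energy. With the vibrational ground state included, going from electronic energy to electronic energy with zero-point energy at B3LYP-D3(BJ)/def2-SVP in the gas phase raises the barrier, counted from the separated molecules, by 1.6 kcal/mol. The enthalpy of activation is the difference in heat content between the saddle point and the reactants, thermal terms included. For this step, going from electronic energy to enthalpy at B3LYP-D3(BJ)/def2-SVP in the gas phase moves the barrier, counted from the separated molecules, by 0.8 kcal/mol, which counts as about the same. The next kind of energy yields a barrier of 33.8 kcal/mol in free energy (harmonic, 1 atm) above the separated molecules at ωB97M-V/def2-TZVP//B3LYP-D3(BJ)/def2-SVP in the gas phase. Treating the low modes differently leads to a barrier of 34.3 kcal/mol in free energy (low modes after Grimme, 1 atm) above the separated molecules at ωB97M-V/def2-TZVP//B3LYP-D3(BJ)/def2-SVP in the gas phase. At the other standard state stands a barrier of 32.4 kcal/mol in free energy (low modes after Grimme, 1 M) above the separated molecules at ωB97M-V/def2-TZVP//B3LYP-D3(BJ)/def2-SVP in the gas phase.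

The level can be varied as well: on the geometries optimised at B3LYP-D3(BJ)/def2-SVP, the saddle point's and those of the minima on both sides, the barrier in electronic energy above the separated molecules in the gas phase comes to 13.8 kcal/mol at B3LYP-D3(BJ)/def2-SVP, 16.8 kcal/mol at M06-2X/6-31G(d), 20.9 kcal/mol at M06-2X/def2-TZVP, 18.4 kcal/mol at ωB97X-D/6-311+G(d,p) and 18.8 kcal/mol at ωB97M-V/def2-TZVP. Against the level of the geometry, going from B3LYP-D3(BJ)/def2-SVP to M06-2X/def2-TZVP//B3LYP-D3(BJ)/def2-SVP, in electronic energy in the gas phase, raises the barrier, counted from the separated molecules, by 7.1 kcal/mol. The medium comes as the closing variable, and going from the gas phase to the SMD (solvation model based on density) continuum model of toluene at B3LYP-D3(BJ)/def2-SVP, in electronic energy, raises the barrier, counted from the separated molecules, by 1.1 kcal/mol. In the second solvent, going from the gas phase to the SMD (solvation model based on density) continuum model of acetonitrile at B3LYP-D3(BJ)/def2-SVP, in electronic energy, raises the barrier, counted from the separated molecules, by 1.8 kcal/mol.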